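`C[C:8](Cl)=[C:3]=O.CC(Cl)=[C:5]=[O:4]`

Look at C8, C3, C5 and O4 in the drawing: which bonds have to be made, and which have to go? `C[C:8](Cl)=[C:3]=O.CC(Cl)=[C:5]=[O:4]>>C/C(Cl)=[C:5]1\[C@@:8](C)(Cl)[C:3](=O)[O:4]1`. As drawn, from left to right, this step is a [2+2] cycloaddition of two ketenes to a 4-alkylidene beta-lactone (the diketene type).

On the left you have two molecules of one compound, `CC(Cl)=C=O`, a ketene with a methyl group and a chlorine on its end carbon. The labels tell the two molecules apart: one supplies C8 and C3, the other supplies C5 and O4. What is new on the right? C8-C5 forms, and C3-O4 forms. What is gone? C8-C3 drops to a single bond, and C5-O4 drops to a single bond. What do you have on the right, then? You have one molecule, `C/C(Cl)=[C:5]1/[O:4][C:3](=O)[C@:8]1(C)Cl`, with C5, C8, C3 and O4 in a four-membered ring. In that ring, O4 links C5 to the carbonyl carbon C3. Now look at the two ends of the new carbon-carbon bond. C8 is a ring carbon with a methyl group and a chlorine on it, and the product is drawn with one configuration at that stereocentre. C5 has a double bond outside the ring, to the carbon with the other methyl group and the other chlorine, and that double bond is drawn with a defined geometry.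

For both reaction energies the reactant side's energy is taken off the product side's: a difference between the separate, relaxed molecules of the two sides; the level is B3LYP-D3(BJ)/def2-SVP in the gas phase, for geometries and harmonic frequencies too; in this class two molecules become one; free energies are for ideal gases at 298.15 K, each species at 1 atm. For this step the calculation gives a reaction energy of -41.1 kcal/mol in electronic energy and of -23.8 kcal/mol in free energy: its correction is +17.3 kcal/mol. The entropy term alone comes to +14.9 kcal/mol: the product is one molecule where two moved and turned freely, and that motion is now vibration; beside the entropy term stands +2.4 kcal/mol of zero-point energy and thermal enthalpy. Class aside, over 22,021 computed steps in which two molecules become one, none larger than 28 non-hydrogen atoms, the correction has a median of +18.1 kcal/mol, and four in five lie between +16.1 kcal/mol and +19.7 kcal/mol; so a step of no known class is estimated by its electronic reaction energy plus 18.1 kcal/mol, with 2.0 kcal/mol as the margin. The margin is too narrow for some kinds of joining, though, whose correction is only about 15 kcal/mol. For the 134 steps counted in this class alone the correction has a median of +17.4 kcal/mol and spans +16.9 kcal/mol to +18.1 kcal/mol in four cases of five; this step's own correction lies inside that range. To estimate the reaction energy in free energy of a further step of this class, add 17.4 kcal/mol to its electronic reaction energy and allow 0.7 kcal/mol (how far that range reaches from its median); a margin here is on the correction alone, not on the reaction energy's own accuracy. On this step, by the count of molecules alone, -41.1 kcal/mol plus 18.1 kcal/mol gives -23.0 kcal/mol, 0.8 kcal/mol from the computed -23.8 kcal/mol: inside the count's margin of 2.0 kcal/mol. With the class's median instead, -41.1 kcal/mol plus 17.4 kcal/mol makes -23.7 kcal/mol, 0.1 kcal/mol away from the computed -23.8 kcal/mol, inside the class's margin of 0.7 kcal/mol; of the two the class's rule lands nearer.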